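Let us draw what we have and read off who sits where: `[CH2:8]=[S+:3][O-:2].C[C:6](C)=[CH:5]c1ccncc1>>C[C:6]1(C)[O:2][S:3][CH2:8][C@@H:5]1c1ccncc1`. On the left stands a methylene end, C8, bonded to S3, and S3 carries O2. The other molecule is an alkene: C5 bears one hydrogen and a pyridine ring, and C6 bears two methyl groups. As drawn, from left to right, this step is a 1,3-dipolar cycloaddition of a sulfine (a thiocarbonyl oxide) to an alkene. Two bonds form, C8-C5 and O2-C6, while C8-S3 and C5-C6 each drop to a single bond. So a five-membered ring closes from O2, S3, C8, C5 and C6, with the two methyl groups on the carbon joined to O2. The saddle point we look at is the exo one, with a ring of five reacting atoms.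

How high should the climb be, and how far down does the step lead? The forecaster judged the sulfine a modest dipole and expected the two methyl groups to hinder the approach at C6. It reasoned that the pyridine ring would give up part of its conjugation at C5. For the reaction energy the forecaster reasoned that trading the carbon-carbon pi bond and a weak carbon-sulfur pi interaction for two new single bonds would clearly pay. It expected the lost conjugation of the ring and the weak oxygen-sulfur link to temper that gain.

For the board, unless something else is named, an energy here is an electronic energy at ωB97M-V/def2-TZVP on geometries from B3LYP-D3(BJ)/def2-SVP in the gas phase, and a barrier is counted from the separated molecules. The calculation puts the saddle point at an 18.0 kcal/mol barrier in electronic energy above the separated molecules at ωB97M-V/def2-TZVP//B3LYP-D3(BJ)/def2-SVP in the gas phase. As for the height of the climb, the blind forecast of 22.0 kcal/mol for the barrier in electronic energy above the separated molecules at ωB97M-V/def2-TZVP//B3LYP-D3(BJ)/def2-SVP in the gas phase was 4.0 kcal/mol too high.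

Now we go through the kinds of energy one at a time. The vibrations enter next, and we write a 19.5 kcal/mol barrier in electronic energy with zero-point energy above the separated molecules at ωB97M-V/def2-TZVP//B3LYP-D3(BJ)/def2-SVP in the gas phase. The enthalpy of activation is the enthalpy difference between the saddle point and the separated molecules, with zero-point energy, thermal motion and the pressure-volume term included. Our next entry is an 18.9 kcal/mol barrier in enthalpy above the separated molecules at ωB97M-V/def2-TZVP//B3LYP-D3(BJ)/def2-SVP in the gas phase. Then comes a 32.5 kcal/mol barrier in free energy (harmonic, 1 atm) above the separated molecules at ωB97M-V/def2-TZVP//B3LYP-D3(BJ)/def2-SVP in the gas phase. Going from electronic energy to free energy (harmonic, 1 atm) at B3LYP-D3(BJ)/def2-SVP in the gas phase raises the barrier, counted from the separated molecules, by 14.5 kcal/mol. A different count of the low modes gives a 32.9 kcal/mol barrier in free energy (low modes after Grimme, 1 atm) above the separated molecules at ωB97M-V/def2-TZVP//B3LYP-D3(BJ)/def2-SVP in the gas phase. The standard state is the remaining choice on the board, and it gives a 30.6 kcal/mol barrier in free energy (harmonic, 1 M) above the separated molecules at ωB97M-V/def2-TZVP//B3LYP-D3(BJ)/def2-SVP in the gas phase. With both choices in place we reach a 31.0 kcal/mol barrier in free energy (low modes after Grimme, 1 M) above the separated molecules at ωB97M-V/def2-TZVP//B3LYP-D3(BJ)/def2-SVP in the gas phase.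

Now for where the step leads. The step shows a reaction energy in electronic energy between the separate, relaxed molecules of the two sides at ωB97M-V/def2-TZVP//B3LYP-D3(BJ)/def2-SVP in the gas phase that comes to -38.0 kcal/mol. The blind forecast of -26.0 kcal/mol for the reaction energy in electronic energy between the separate, relaxed molecules of the two sides at ωB97M-V/def2-TZVP//B3LYP-D3(BJ)/def2-SVP in the gas phase was 12.0 kcal/mol too high. The path has a reaction energy in electronic energy between the minima at the two ends of the path at ωB97M-V/def2-TZVP//B3LYP-D3(BJ)/def2-SVP in the gas phase that comes to -29.5 kcal/mol. The calculation also gives a reaction energy in electronic energy between the minima at the two ends of the path at B3LYP-D3(BJ)/def2-SVP in the gas phase that comes to -32.7 kcal/mol.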